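Student: Which bonds have to be made and broken in `C[C:9](=O)[O:8]/[CH:6]=[CH:5]\[CH:1]=[N:3]\c1cccc(Cl)c1>>C[C:9](=O)[N:3](c1cccc(Cl)c1)/[CH:1]=[CH:5]\[CH:6]=[O:8]`?

Tutor: The bond to make is N3-C9, between the imine nitrogen and the acetyl carbon, and the bond to break is O8-C9, between that same carbon and the oxygen that holds it on the left side. The step drawn here, read from left to right, is a 1,5-shift of an acyl group from oxygen to nitrogen.

Start with the left side, `C[C:9](=O)[O:8]/[CH:6]=[CH:5]\[CH:1]=[N:3]\c1cccc(Cl)c1`, a single molecule that is an enol ester at one end of its chain and an imine at the other. The chain runs O8, C6, C5, C1, N3. O8 is the ester oxygen, with single bonds to C9 and C6. C6 and C5 share a double bond, C5 and C1 a single bond, and C1 and N3 a double bond. N3 bears a chlorophenyl ring, with the chlorine meta to the nitrogen. At C9 sit a methyl group and a carbonyl oxygen, and O8 is the third partner.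

The right side, `C[C:9](=O)[N:3](/[CH:1]=[CH:5]\[CH:6]=[O:8])c1cccc(Cl)c1`, is an isomer of the left: an amide at one end and an aldehyde at the other. N3 is the amide nitrogen, with single bonds to C9, C1 and the ring carbon, and O8 has become the aldehyde oxygen on C6. Along the chain, C6-O8 rises to a double bond, C5-C6 drops to a single bond, C1-C5 rises to a double bond and N3-C1 drops to a single bond.

Energies, geometries and harmonic frequencies alike come from B3LYP-D3(BJ)/def2-SVP, gas phase; both reaction energies are taken between the reactant and the product, each at its lowest located minimum, the reactant side's energy being taken off the product side's; the class is one in which one molecule becomes another; each species counts as an ideal gas at 1 atm, 298.15 K. This step's reaction energy is -1.5 kcal/mol in electronic energy and -0.5 kcal/mol in free energy: a correction of +1.0 kcal/mol. +0.7 kcal/mol is the entropy term by itself: with the count of molecules unchanged, translation carries over and rotation nearly so; zero-point energy and thermal enthalpy make up the other +0.3 kcal/mol of the correction. Leaving the class aside and counting all 14,077 computed steps in which one molecule becomes another, none larger than 26 non-hydrogen atoms, around a median of 0.0 kcal/mol, four in five of the corrections lie from -1.7 kcal/mol to +2.8 kcal/mol; without a class to go by, the estimate is the electronic reaction energy itself, give or take 2.8 kcal/mol. Among 156 counted steps of this class the median correction is +1.4 kcal/mol; +0.5 kcal/mol to +2.4 kcal/mol holds four in five; the step told here stands inside that range. For a further step of the class: add 1.4 kcal/mol to its electronic reaction energy to obtain the one in free energy; margin 1.0 kcal/mol, as far as that range reaches from the median; both margins are on the correction between the two kinds of energy, neither on the level's own error. Worked on this step, the rule by the count of molecules keeps -1.5 kcal/mol; computed: -0.5 kcal/mol; 1.0 kcal/mol apart, inside the count's margin of 2.8 kcal/mol. With the class's median instead, -1.5 kcal/mol plus 1.4 kcal/mol makes -0.1 kcal/mol, 0.4 kcal/mol away from the computed -0.5 kcal/mol, inside the class's margin of 1.0 kcal/mol; of the two the class's rule lands nearer.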